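In `O=[C:2](O)[NH2:9].C[C:1](N)=[CH2:3]>>C[C:1](N)([CH2:3][C:2](=O)O)[NH2:9]` the bonds to be made are C3-C2 and C1-N9, and the bond to be broken is C2-N9. Sorted by what happens to the bonds, this step stands with steps that start from two molecules, from a public data set, recomputed alike, in which likewise a carbon-carbon bond forms, a carbon-nitrogen bond forms, a carbon-nitrogen bond breaks and a carbon-carbon double bond becomes a single bond. The class takes in which changing bonds share an atom and leaves out all else in a structure; in size the members go up to 10 non-hydrogen atoms.

What are the two molecules? The first, `[NH2:9][C:2](=O)O`, is carbamic acid. Its carbonyl carbon C2 bears a doubly bonded oxygen, a hydroxyl group and the amino nitrogen N9, which carries two hydrogens. The second, `[CH2:3]=[C:1](C)N`, is an enamine. Its C1 bears a methyl group and an amino group and is doubly bonded to the methylene end C3, which carries two hydrogens. Neither molecule holds a ring, and neither bears a formal charge.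

Which atoms exchange partners? N9 moves from C2 to C1, C3 takes its place on C2, and C1-C3 drops to a single bond. At the saddle point C1, C3, C2 and N9 make up a ring of four atoms.

What is new in `C[C:1](N)([NH2:9])[CH2:3][C:2](=O)O`? C1 now bears two amino groups beside its methyl group, C3 is a methylene bridge between C1 and C2, and C2 is the carbon of a carboxylic acid group.

Counted from the separated molecules: electronic energies, gas phase, geometries from B3LYP-D3(BJ)/def2-SVP throughout. At B3LYP-D3(BJ)/def2-SVP this step's barrier is 37.0 kcal/mol, at ωB97M-V/def2-TZVP 39.0 kcal/mol: a move by +2.0 kcal/mol. Over 217 steps of the class, computed alike, that change has a median of +3.7 kcal/mol; its middle eight tenths run from +2.1 kcal/mol to +5.5 kcal/mol: this step lies under the lower end of that span. The barrier at ωB97M-V/def2-TZVP of a next step computed alike is estimated by its barrier at B3LYP-D3(BJ)/def2-SVP with the class's median added, give or take 1.8 kcal/mol: in the class itself that held for eight of ten or more of the steps. With nothing added this step's barrier at B3LYP-D3(BJ)/def2-SVP lies 2.0 kcal/mol from the one at ωB97M-V/def2-TZVP; the class's median brings it to 40.7 kcal/mol, which is 1.7 kcal/mol off: within the allowance; the allowance is the greater distance from the median to an end of the span, so a step past the end nearer the median may still lie within it. This step is one of the 217 steps counted.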